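`CCc1c([C:5](CC)=[O:2])nnc2c(C(N)=O)cnn12.[RuH2:3]<-1<-2(<-[C-]#[O+])<-[NH:4](CC[P]2(C(C)C)C(C)C)CC[P]1(C(C)C)C(C)C`

On both sides of this step the fused ring system keeps its carboxamide and ethyl group, and Ru3 keeps its other hydride. The step runs from a ketone and a ruthenium dihydride to an alkoxide and a ruthenium cation: `CCc1c([C:5](CC)=[O:2])nnc2c(C(N)=O)cnn12.[RuH2:3]<-1<-2(<-[C-]#[O+])<-[NH:4](CC[P]2(C(C)C)C(C)C)CC[P]1(C(C)C)C(C)C>>CCc1c([C@@H:5](CC)[O-:2])nnc2c(C(N)=O)cnn12.[RuH+:3]<-1<-2(<-[C-]#[O+])<-[NH:4](CC[P]2(C(C)C)C(C)C)CC[P]1(C(C)C)C(C)C`. OrbMol v2 (a neural network potential) produced both energies and geometries. The ketone carbon C5 carries an ethyl group and the ring, O2 is its carbonyl oxygen, and H4 sits on the amine nitrogen N4. By the drawing, C5-H3 forms, and Ru3-H3 breaks. The ligands of Ru3 at the start include carbon monoxide and an amine pincer with two diisopropylphosphino arms. The step is a hydride transfer from ruthenium to a carbonyl carbon, which gives an ion pair. The two molecules make up one complex at the start.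

The forecaster had the structures, the type of step, the method and a remark on the start, and no number. The forecaster judged that H3 probably sat opposite the other hydride, and that this mutual push left Ru3-H3 long and weak, which made H3 a strong donor. It reasoned that carbon monoxide withdrew some density from the metal while the electron-rich phosphine arms made up for it. It rated the acceptor as good: the electron-poor fused ring, with its ring nitrogens and carboxamide, made the carbonyl electrophilic and steadied the developing alkoxide, while the ethyl groups added some crowding and a twist without blocking attack. It expected H4 to hold O2 from the start and to hold it harder as charge built, which gave an outer-sphere transfer with H4 staying on N4 and a moderate barrier. It granted that charge separation in the gas phase is normally costly, but judged that the tight hold of H4, the nearby cationic metal and the poor ring spreading the charge (this last a mistake, since C5 is saturated in the alkoxide and the ring can steady the charge only inductively) left the step only slightly uphill. From that small climb the forecaster expected a saddle point fairly early to middling, with Ru3-H3 stretched only a little and C5-H3 still long, but it was mistaken to take a climb as a sign of an early saddle, since by Hammond's postulate an uphill step points to a middling or late one.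

OrbMol v2 imitates ωB97M-V/def2-TZVPD; a small network taught at this level on like steps corrected its electronic energies. Energies come first in these notes, geometry after. Gas-phase electronic energy is meant, counted from the starting form. The step climbs to a saddle point 9.3 kcal/mol above the start. A single conformer and arrangement of the partners was followed, and a lower one is not ruled out. The step ends 1.9 kcal/mol above its start, which leaves 7.4 kcal/mol for the reverse step. The guess for the barrier, 9.0 kcal/mol, came out 0.3 kcal/mol too low. The guess for the end minus the start, 3.0 kcal/mol, proved 1.1 kcal/mol too high. Margin note: electronic energies hold no zero-point energy, while a hydrogen moves in this step.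

Now the geometry, starting with the moving hydrogen. C5-H3 is 1.66 Å at the saddle, and Ru3-H3 is 1.78 Å at the saddle point. The guess for C5-H3 in the transition structure, 1.62 Å, lay 0.04 Å too short. On Ru3-H3 at the saddle the forecaster named 1.85 Å, which is 0.07 Å too long. The angle Ru3-H3-C5 is 148° in the transition structure. The amine hydrogen and the carbonyl come next. O2···H4 is 2.01 Å at the transition state, and at the transition state N4-H4 measures 1.03 Å. The angle N4-H4-O2 is 148° in the transition structure. At the saddle point O2-C5 comes to 1.25 Å, and Ru3-N4 measures 2.18 Å at the saddle point.

Last, the end of the step. The step ends at an ion pair, in which O2 is held by H4 on N4. It is not drawn, but at the end H3 is still held by Ru3 as well. No bond lengths are given for the start and the end, as too few were checked. The other steps of the cycle were not calculated.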